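`O=c1o[cH:9][cH:7][cH:5][cH:8]1.CO[CH:6]=[CH2:4]>>CO[C@H:6]1[C@@H:8]2C(=O)O[C@@H:9]([CH:7]=[CH:5]2)[CH2:4]1`

`O=c1o[cH:9][cH:7][cH:5][cH:8]1.Cc1ccc([CH:6]=[CH2:4])cc1>>Cc1ccc([C@H:6]2[C@@H:8]3C(=O)O[C@@H:9]([CH:7]=[CH:5]3)[CH2:4]2)cc1`

The two reactions drawn here belong to one class: read from left to right, each is a Diels-Alder reaction of a 2-pyrone with an alkene.

Both reactions use the same pyrone, and the same atoms of it do the work. The pyrone is a six-membered ring of the carbonyl carbon, the ring oxygen and the four carbons C9, C7, C5 and C8. C9 is bonded to the ring oxygen, and C8 is bonded to the carbonyl carbon. The partner in each reaction is an alkene with a methylene end, C4, and a substituted end, C6. In both reactions two bonds form, C8-C6 and C9-C4, and no bond breaks as drawn. C6-C4 drops to a single bond, C8-C5 drops to a single bond, C7-C9 drops to a single bond, and C5-C7 rises to a double bond.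

The one group that is changed sits directly on C6, an atom that gains a bond. In the methoxy member it is a methoxy group, attached through its oxygen. In the 4-methylphenyl member it is a benzene ring attached through a ring carbon, with a methyl group at the ring position opposite that carbon. Each product is a bridged bicyclic ring ester. C8 and C9 are its bridgeheads, joined by three two-atom bridges: the carbonyl carbon with the ring oxygen, C5 with C7, and C6 with C4.

Both members' barriers are counted from the separated molecules; two barriers that lie 1.0 kcal/mol or less apart count as too close to call; all barriers here are electronic energies in the gas phase; one set of geometries, from B3LYP-D3(BJ)/def2-SVP, serves both levels.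

For the methoxy member the barrier at B3LYP-D3(BJ)/def2-SVP is 15.6 kcal/mol, for the 4-methylphenyl member it is 13.3 kcal/mol; the 4-methylphenyl member's is the lower by 2.3 kcal/mol.

The barriers at B3LYP-D3(BJ)/def2-TZVP are 19.1 kcal/mol for the methoxy member and 16.7 kcal/mol for the 4-methylphenyl member, a gap of 2.4 kcal/mol with the 4-methylphenyl member as the lower.

The methoxy member's barrier moves by +3.5 kcal/mol from B3LYP-D3(BJ)/def2-SVP to B3LYP-D3(BJ)/def2-TZVP, the 4-methylphenyl member's by +3.4 kcal/mol; with its sign, as the 4-methylphenyl member's barrier less the methoxy member's, the gap reads -2.3 kcal/mol and then -2.4 kcal/mol: a move of 0.1 kcal/mol.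

With 178 pairs of 125 reactions of this class counted, a gap moves by 0.4 kcal/mol in the median where a barrier moves by 4.0 kcal/mol (sizes alone), and by 0.9 kcal/mol or less in eight pairs of ten; counted over the 128 pairs whose gap is called at B3LYP-D3(BJ)/def2-SVP: the same order at B3LYP-D3(BJ)/def2-TZVP in 116, the other order in 1, too close to call in 11; this pair is one of those counted.

With a further pair of the class in view, the gap at B3LYP-D3(BJ)/def2-SVP carries over to B3LYP-D3(BJ)/def2-TZVP as it is, within 0.9 kcal/mol in eight cases of ten; the barriers themselves move at least twice as far: 4.0 kcal/mol in the median against 0.4 kcal/mol; how true either level is lies outside these numbers.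

For this pair the gap's move is 0.1 kcal/mol: within the 0.9 kcal/mol that covers eight cases of ten; and the order stands: the lower barrier is the 4-methylphenyl member's at B3LYP-D3(BJ)/def2-SVP and at B3LYP-D3(BJ)/def2-TZVP.

How often such an estimate holds was counted on some computed cases of the class; for further cases it may hold less often.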